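Question: for the step `C[C:5](=O)[O:9][C:7](C)=[C:6](C)C>>C[C:5](=O)[C:6](C)(C)[C:7](C)=[O:9]`, what is its barrier in two kinds of calculation, where does this step stand among the steps of its class, and what is to be allowed for on a next step of that class?

In this step, as in every member of its class, a carbon-carbon bond forms, a carbon-oxygen bond breaks, a carbon-oxygen single bond becomes a double bond and a carbon-carbon double bond becomes a single bond; the members are steps that start from one molecule, all from a public data set and recomputed here. Of a structure only the changing bonds, and which of them have an atom in common, decide on membership; 10 non-hydrogen atoms is the largest member's size.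

The bonds to be made and broken are these: C5-C6 forms and C5-O9 breaks, while C7-O9 rises to a double bond and C7-C6 drops to a single bond. The reactant is an enol ester. C5 is its acyl carbon, bearing a methyl group and a carbonyl oxygen, and the ester oxygen O9 joins it to C7. C7 carries a methyl group and is doubly bonded to C6, which bears two methyl groups. The acyl group on O9 passes to C6. At the saddle point C5, O9, C7 and C6 form a ring of four atoms. The product is a diketone in which C6 has four carbon neighbours: C5, C7 and its two methyl groups. C7 is now a ketone carbon, double-bonded to O9.

Barriers from the minimum at the reactant end of the path, in electronic energy, in the gas phase, on geometries optimised at B3LYP-D3(BJ)/def2-SVP. 48.3 kcal/mol at M06-2X/def2-TZVP, 45.6 kcal/mol at ωB97M-V/def2-TZVP: this step's barrier moves by -2.7 kcal/mol between the two. Of its class 82 steps are computed alike: for them that move has a median of -3.0 kcal/mol, and eight of ten lie between -3.8 kcal/mol and -1.1 kcal/mol: this step lies inside that span. For a next step of this class computed alike, add the class's median to its barrier at M06-2X/def2-TZVP and allow 1.9 kcal/mol either way for the barrier at ωB97M-V/def2-TZVP: it held in eight of ten or more of these steps. If nothing is added, this step's barrier at M06-2X/def2-TZVP is 2.7 kcal/mol off the one at ωB97M-V/def2-TZVP; once the median is added the distance is 0.3 kcal/mol (the sum: 45.3 kcal/mol): within the allowance. This step is itself among the 82 steps counted.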